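Study notes on one step, starting from what the forecaster had. It saw the drawn structures, the bonds that change, the level, the medium and the question. Hidden from it was every number of the calculation, so it had no energy, no length and no bond order to lean on.

The step as drawn: `[CH2:1]=[O+:7][O-:5].Brc1ccc([CH:8]=[CH2:3])cc1>>Brc1ccc([C@@H:8]2[O:5][O:7][CH2:1][CH2:3]2)cc1`. As drawn, from left to right, this step is a 1,3-dipolar cycloaddition of a carbonyl oxide to an alkene. Partner A is `[CH2:1]=[O+:7][O-:5]`, which bears C1, O5 and O7, and partner B is `[CH2:3]=[CH:8]c1ccc(Br)cc1`, which bears C3 and C8.

Reading the drawing atom by atom: C1 is the methylene carbon of partner A, O7 is its central oxygen with the formal plus charge, and O5 is its terminal oxygen with the formal minus charge. In partner B, C3 is the terminal methylene carbon and C8 carries the para-bromophenyl ring. Two bonds form, C1-C3 and O5-C8. As drawn, C1-O7 drops to a single bond, and C3-C8 drops to a single bond as well. The product is drawn with a five-membered ring, in which the two oxygens sit side by side and the bromophenyl group hangs on a ring carbon. The path runs through the exo transition state.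

Now the forecast. The forecaster reasoned that a carbonyl oxide was a very reactive dipole with a small frontier gap, so the barrier should be low. It reasoned that C3 would carry the large coefficient of the filled pi orbital and, probably mistakenly, that C8 would carry most of the empty one, which in a styrene is also larger on the terminal carbon. The forecaster expected C8 to stabilise positive charge through the aryl ring. The carbon end C1 should therefore reach toward C3, and the terminal oxygen O5 should approach C8. The forecaster expected C1-C3 to be the more advanced forming bond, and it expected O5-C8 to trail at a greater length. The forecaster reasoned that a reactive dipole and a strongly exothermic step should put the saddle point early, with both forming bonds still long.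

On to the calculation, which locates a saddle point with a single imaginary frequency of 138i cm-1. Which atoms move in that mode? C1-C3 makes up 78% of the stretching of the two forming bonds in the imaginary mode, and O5-C8 makes up 22% of the stretching of the two forming bonds in the imaginary mode.

Now the forming bonds, one at a time. The optimised structure has C1-C3 at 2.47 Å at the transition state. The forecast of 2.15 Å for C1-C3 is 0.32 Å shorter than the calculated value. The oxygen side of the new ring shows O5-C8 at 2.57 Å. The forecast of 2.40 Å for O5-C8 is 0.17 Å shorter than the calculated value. For scale, the finished ring has C1-C3 at 1.54 Å at the product end of the path and O5-C8 at 1.43 Å.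

Convention for what comes next: the charges are IAO charges and the bond orders are of Wiberg's kind, in the IAO basis, at B3LYP-D3(BJ)/def2-SVP. The saddle point carries a C1-C3 bond order of 0.19 at the transition state and an O5-C8 bond order of 0.12. The two bonds drawn double in the partners stand at a C1-O7 bond order of 1.46 and a C3-C8 bond order of 1.71. Put on a common scale, C1-C3 stands at 18% of its change in bond order, and O5-C8 stands at 12% of its change in bond order. The two forming bonds have made 15% of their change in bond order on average. The blind forecast that the transition state would be early holds: the saddle point is early.

What about charge between the partners? Partner B has given up 0.06 e of charge at the transition state, and partner A has taken up 0.06 e of charge at the transition state.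

Energies are given in electronic energy at ωB97M-V/def2-TZVP//B3LYP-D3(BJ)/def2-SVP in the gas phase, unless something else is named, and a barrier is counted from the complex of the two partners. Partner A brings the HOMO of partner A at -6.7 eV at B3LYP-D3(BJ)/def2-SVP and the LUMO of partner A at -2.6 eV at B3LYP-D3(BJ)/def2-SVP. Partner B brings the HOMO of partner B at -6.3 eV at B3LYP-D3(BJ)/def2-SVP and the LUMO of partner B at -1.4 eV at B3LYP-D3(BJ)/def2-SVP. Crossing these levels, the gap from the HOMO of partner A to the LUMO of partner B at B3LYP-D3(BJ)/def2-SVP, 5.3 eV, is larger than the gap from the HOMO of partner B to the LUMO of partner A at B3LYP-D3(BJ)/def2-SVP, 3.7 eV.

What does reaching the saddle-point shape cost each partner? The electronic distortion energy of partner A at B3LYP-D3(BJ)/def2-SVP in the gas phase, 2.4 kcal/mol, is larger than that of partner B, 1.1 kcal/mol. Opposite those costs stands an electronic interaction energy of -11.0 kcal/mol between the two distorted partners at the transition state at B3LYP-D3(BJ)/def2-SVP in the gas phase.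

For the whole step, the computed result is a reaction energy in electronic energy between the minima at the two ends of the path at ωB97M-V/def2-TZVP//B3LYP-D3(BJ)/def2-SVP in the gas phase that comes to -63.3 kcal/mol.

Last, the height of the saddle point. The calculation gives a barrier of 1.8 kcal/mol in electronic energy above the complex of the two partners at ωB97M-V/def2-TZVP//B3LYP-D3(BJ)/def2-SVP in the gas phase. The blind forecast of 6.0 kcal/mol for the barrier in electronic energy above the complex of the two partners at ωB97M-V/def2-TZVP//B3LYP-D3(BJ)/def2-SVP in the gas phase lies 4.2 kcal/mol over the calculated value.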